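The forecaster had the drawn structures, the bonds that change, and nothing from the calculation: no length, no energy, no bond order. What could be seen is this. The reactants are `O=[C:7]=[NH:2]` and `C=[CH:8]/[C:9](CC)=[N:4]\[H]`, and the products are `C=[CH:8][C:7](=O)[NH2:2]` and `CC[C:9]#[N:4]`. Two bonds form, C7-C8 and N2-H4. Two bonds break, C9-C8 and N4-H4. In the reactant the vinyl carbon C8 is bonded to the imine carbon C9, and H4 is bonded to the imine nitrogen N4. In the product C8 is bonded to the carbonyl carbon C7 of an amide, the former H4 is bonded to the amide nitrogen N2, and what remains of the imine is a nitrile. The reacting atoms form a ring of six atoms at the transition state.

The forecaster reasoned that cleaving a bond between two unsaturated carbons should be costly. It thought that the migrating vinyl group had no good lone pair to offer and would have to bridge the two carbons through its sigma bond. It also expected the isocyanate to have to bend, and that this would add to the cost. For these reasons the forecaster expected a high barrier. The forecaster judged the isocyanate nitrogen to be only weakly basic until its neighbouring carbon had been attacked. It inferred that the carbon migration would define the top of the barrier, and it expected the breaking carbon-carbon bond to be stretched substantially there. The forecaster thought that the imine carbon would take on nitrilium character, that the nitrogen-bound hydrogen would turn acidic, and that its bond would begin to lengthen. The forecaster pictured a stretched carbon bond beside a partly transferred hydrogen and judged that the transition state would be central.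

Bond orders (Wiberg, IAO basis) and IAO charges are ours, at B3LYP-D3(BJ)/def2-SVP on the geometries of the RGD1 data set. The saddle point and the energies are that set's own: electronic energies at B3LYP-D3/TZVP in the gas phase, each side as the set optimised it, each molecule on its own. The set assigned the saddle point to this reaction with a trained classifier, and it reports no path followed from it at a DFT level.

The carbon-carbon bond that breaks comes first in the geometry. The optimised saddle point has C9-C8 measuring 1.77 Å at the transition state. For this length, the forecast of 2.00 Å for C9-C8 was 0.23 Å too long. Its bond order is the companion number, and the calculation finds a C9-C8 bond order of 0.62. Next is the bond that ties the hydrogen to the imine nitrogen, which appears with N4-H4 measuring 1.14 Å. The forecast of 1.20 Å for N4-H4 was 0.06 Å too long, which counts as a hit.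

The two forming bonds complete the ring. The new carbon-carbon contact shows C7-C8 measuring 1.66 Å, and the new bond to hydrogen shows N2-H4 measuring 1.49 Å. In bond-order terms, the bond order of C7-C8 at the transition state, 0.72, is larger than that of N2-H4, 0.29. The two bonds that only change their order can be read the same way: the saddle point carries a C9-N4 bond order of 2.21 at the transition state and a C7-N2 bond order of 1.49.

How far has each bond come? On the forming side, C7-C8 has made 72% of its change in bond order, and N2-H4 has made 32% of its change in bond order. On the breaking side, C9-C8 has made 40% of its change in bond order, and N4-H4 has made 33% of its change in bond order. At the transition state, C7-C8 is further along than C9-C8. Over the whole set, on average the four forming and breaking bonds stand at 44% of their change in bond order at the transition state. The same analysis assigns a synchronicity of 0.79 at the transition state. As to where the saddle point stands between the two sides, the blind forecast that the transition state would be central holds: the transition state is central.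

Now the energies. The two sides are separated by a -9.0 kcal/mol reaction energy. The back reaction faces a 62.9 kcal/mol reverse barrier above the separate products. In the forward direction the computed climb is a barrier of 53.9 kcal/mol above the separate reactants. Against that figure, the blind forecast of 56.0 kcal/mol for the barrier was 2.1 kcal/mol too high.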